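Question: how high is the barrier for the addition of `[CH2:8]=[CH:7][CH:5]=[CH2:1]` to `[CH2:2]=[C:9](F)C(=O)OC`, and on what does the quoted value depend?

Read the structures as drawn. The diene is a bare chain of four carbons, C8, C7, C5 and C1, with methylene groups at both ends. The alkene partner has an unsubstituted methylene end, C2, while C9 carries both a fluorine and the ester group. The labelled reaction is `[CH2:8]=[CH:7][CH:5]=[CH2:1].COC(=O)[C:9](F)=[CH2:2]>>COC(=O)[C@@:9]1(F)[CH2:1][CH:5]=[CH:7][CH2:8][CH2:2]1`. Two bonds form, C8-C2 and C1-C9. C8-C7, C5-C1 and C2-C9 drop to single bonds, C7-C5 rises to a double bond, and the product `COC(=O)[C@@:9]1(F)[CH2:1][CH:5]=[CH:7][CH2:8][CH2:2]1` is a ring of six carbons in which C9 bears four substituents other than hydrogen. The reacting atoms form a ring of six atoms at the saddle point, in the endo arrangement.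

The forecaster reasoned that everything happens in one step without an intermediate. It reasoned that the ester group would lower the empty orbital of the alkene and ease the attack of the plain diene. The fluorine was expected to help only slightly. The forecaster thought that bond formation next to both groups on C9 would cost some energy. It also expected a price for turning the diene into its reactive shape. The barrier should therefore lie below that of a pair without any such group but above that of a simple acrylate. For the reaction energy, the forecaster reasoned that two sigma bonds would replace two pi bonds in a relaxed ring, and it expected the substituted carbon to take back part of the gain.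

Now the convention: the level is ωB97M-V/def2-TZVP//B3LYP-D3(BJ)/def2-SVP in the gas phase and the energies are given in electronic energy, unless something else is named; a barrier is counted from the separated molecules. The saddle point stands at a barrier of 18.9 kcal/mol in electronic energy above the separated molecules at ωB97M-V/def2-TZVP//B3LYP-D3(BJ)/def2-SVP in the gas phase. On this barrier, the blind forecast of 19.0 kcal/mol for the barrier in electronic energy above the separated molecules at ωB97M-V/def2-TZVP//B3LYP-D3(BJ)/def2-SVP in the gas phase came out 0.1 kcal/mol too high, which counts as a hit. For the whole step the calculation finds a -49.0 kcal/mol reaction energy in electronic energy between the separate, relaxed molecules of the two sides at ωB97M-V/def2-TZVP//B3LYP-D3(BJ)/def2-SVP in the gas phase. The blind forecast of -38.0 kcal/mol for the reaction energy in electronic energy between the separate, relaxed molecules of the two sides at ωB97M-V/def2-TZVP//B3LYP-D3(BJ)/def2-SVP in the gas phase came out 11.0 kcal/mol too high.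

Next comes the starting point of the count. The two partners form a complex, and the climb from there is a barrier of 20.3 kcal/mol in electronic energy above the complex of the two partners at ωB97M-V/def2-TZVP//B3LYP-D3(BJ)/def2-SVP in the gas phase. At the level of the geometry, counted from the complex of the two partners the barrier in electronic energy at B3LYP-D3(BJ)/def2-SVP in the gas phase is 3.0 kcal/mol higher than counted from the separated molecules. The depth of the complex is no sharp number here: in a double-zeta basis close partners borrow each other's basis functions, and that lowers both the complex and the transition state by a few kcal/mol against the separated molecules.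

Last comes the level of theory: on the geometries optimised at B3LYP-D3(BJ)/def2-SVP, the saddle point's and those of the minima on both sides, the barrier in electronic energy above the separated molecules in the gas phase comes to 11.7 kcal/mol at B3LYP-D3(BJ)/def2-SVP, 11.4 kcal/mol at B3LYP-D3(BJ)/6-31G(d), 17.6 kcal/mol at M06-2X/def2-TZVP, 19.8 kcal/mol at ωB97X-D/def2-TZVP and 18.9 kcal/mol at ωB97M-V/def2-TZVP. Against the geometry's own level, going from B3LYP-D3(BJ)/def2-SVP to B3LYP-D3(BJ)/6-31G(d)//B3LYP-D3(BJ)/def2-SVP, in electronic energy in the gas phase, moves the barrier, counted from the separated molecules, by 0.3 kcal/mol, which counts as about the same. With another functional, going from B3LYP-D3(BJ)/def2-SVP to M06-2X/def2-TZVP//B3LYP-D3(BJ)/def2-SVP, in electronic energy in the gas phase, raises the barrier, counted from the separated molecules, by 5.9 kcal/mol. Finally, going from B3LYP-D3(BJ)/def2-SVP to ωB97X-D/def2-TZVP//B3LYP-D3(BJ)/def2-SVP, in electronic energy in the gas phase, raises the barrier, counted from the separated molecules, by 8.2 kcal/mol.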